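The ring of atoms in which the bonds change is what I look for in `Br[C:2]([CH:1]=[CH2:8])=[CH2:3].c1coc([CH:5]=[O:4])n1>>Br[C:2]1=[CH:1][CH2:8][C@@H:5](c2ncco2)[O:4][CH2:3]1`. At the saddle point it has six members: C8, C1, C2, C3, O4 and C5. On the left stands `[CH2:8]=[CH:1][C:2](=[CH2:3])Br`, a chain of four carbons, C8, C1, C2 and C3, with two double bonds and a bromine on C2. Beside it stands the aldehyde `[O:4]=[CH:5]c1ncco1`, whose C5 carries a five-membered ring of carbon, nitrogen and oxygen and a double bond to O4. Two bonds form, C8-C5 and C3-O4. C5-O4 drops to a single bond, C8-C1 and C2-C3 each drop to a single bond, and C1-C2 rises to a double bond. The bromine stays on C2, and the product is the six-membered ring `BrC1=CC[C@@H](c2ncco2)OC1`.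

As drawn, from left to right, this step is a hetero-Diels-Alder reaction of a diene with a heterodienophile.

Anyone planning this step has a few open questions. How high is the barrier? What does the step release overall? And how far does each figure depend on the level of theory used?

The saddle point and the minima on both sides were optimised at B3LYP-D3(BJ)/def2-SVP, and each of the other levels here is a single point on those structures. What follows is electronic energy at B3LYP-D3(BJ)/def2-SVP in the gas phase, with each barrier counted from the separated molecules, wherever nothing else is named. The calculation puts this step at a barrier that comes to 18.6 kcal/mol above the separated molecules, in electronic energy at B3LYP-D3(BJ)/def2-SVP in the gas phase. The ring product comes with a reaction energy of -27.4 kcal/mol between the separate, relaxed molecules of the two sides, in electronic energy at B3LYP-D3(BJ)/def2-SVP in the gas phase.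

One term of that level can be left off. What is it worth for this saddle point? At B3LYP-D3(BJ)/def2-SVP, in electronic energy, the D3(BJ) dispersion term lowers the barrier, counted from the separated molecules, by 8.5 kcal/mol. With the term left off, the same structures carry a barrier that comes to 27.1 kcal/mol above the separated molecules, in electronic energy at B3LYP/def2-SVP//B3LYP-D3(BJ)/def2-SVP in the gas phase. The step as a whole then shows a reaction energy of -20.6 kcal/mol between the separate, relaxed molecules of the two sides, in electronic energy at B3LYP/def2-SVP//B3LYP-D3(BJ)/def2-SVP in the gas phase.

Next I change both the functional and the basis set. This level gives a barrier that comes to 23.6 kcal/mol above the separated molecules, in electronic energy at M06-2X/def2-TZVP//B3LYP-D3(BJ)/def2-SVP in the gas phase. For the whole step it gives a reaction energy of -29.3 kcal/mol between the separate, relaxed molecules of the two sides, in electronic energy at M06-2X/def2-TZVP//B3LYP-D3(BJ)/def2-SVP in the gas phase. In electronic energy in the gas phase, the change from B3LYP-D3(BJ)/def2-SVP to M06-2X/def2-TZVP//B3LYP-D3(BJ)/def2-SVP raises the barrier, counted from the separated molecules, by 5.0 kcal/mol.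

Two levels remain, which share one functional: the first uses the basis set of the optimisation, the second the basis set of the level just read. The first of the pair brings a barrier that comes to 16.5 kcal/mol above the separated molecules, in electronic energy at PBE0-D3(BJ)/def2-SVP//B3LYP-D3(BJ)/def2-SVP in the gas phase. Its figure for the whole step is a reaction energy of -36.4 kcal/mol between the separate, relaxed molecules of the two sides, in electronic energy at PBE0-D3(BJ)/def2-SVP//B3LYP-D3(BJ)/def2-SVP in the gas phase. In electronic energy in the gas phase, the change from B3LYP-D3(BJ)/def2-SVP to PBE0-D3(BJ)/def2-SVP//B3LYP-D3(BJ)/def2-SVP lowers the barrier, counted from the separated molecules, by 2.1 kcal/mol.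

The second of the pair brings a barrier that comes to 19.2 kcal/mol above the separated molecules, in electronic energy at PBE0-D3(BJ)/def2-TZVP//B3LYP-D3(BJ)/def2-SVP in the gas phase. Its figure for the whole step is a reaction energy of -30.8 kcal/mol between the separate, relaxed molecules of the two sides, in electronic energy at PBE0-D3(BJ)/def2-TZVP//B3LYP-D3(BJ)/def2-SVP in the gas phase. In electronic energy in the gas phase, the change from B3LYP-D3(BJ)/def2-SVP to PBE0-D3(BJ)/def2-TZVP//B3LYP-D3(BJ)/def2-SVP moves the barrier, counted from the separated molecules, by 0.6 kcal/mol: the two values count as about the same.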